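A forecaster handed this step could see the drawn structures, the list of bonds that change, the level and the medium. It could see no energy, no distance, no bond order and no charge of the calculation. The step is drawn as `N#CC[C:6]1=[C:3](Cl)[CH2:5][C:4](=[O:9])[CH2:8]1>>N#CC[C:6]([C:3](Cl)=[CH2:5])=[CH2:8].[C-:4]#[O+:9]`. The step drawn here, read from left to right, is a cheletropic loss of carbon monoxide from a cyclic ketone to a diene.

The ring of the reactant has five atoms: C6, C3, C5, C4 and C8. C4 carries the carbonyl oxygen O9 and stands between the two methylene carbons C5 and C8. C3 carries the chlorine, C6 carries the cyanomethyl group, and these two carbons share the ring double bond on the far side from C4. As drawn, C5-C4 and C8-C4 break. C5-C3 and C6-C8 each rise to a double bond, and C3-C6 drops to a single bond. C4-O9 leaves as the triple bond of carbon monoxide. The chlorine and the cyanomethyl group stand on neither of the two carbons that C4 lets go.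

The forecaster reasoned that the ring would have to pass through a partly diradical geometry on its way to the diene. It reasoned that this passage should set the barrier. The forecaster thought that neither substituent should move the barrier much, and it judged that the value should stay close to that of the unsubstituted ring.

The two breaking bonds were treated with a slight distinction. The forecaster argued, mistakenly, that the chlorine on C3 should stabilise radical character developing there as C5-C4 lengthens; any such character would fall on C5 and C6, the ends of the allyl unit, and not on its middle carbon C3. By the same mistake it pictured the ring pi bond shifting toward C5 and leaving electron density on C3, though that shift would leave the unpaired electron on C6. The cyanomethyl group was thought to be only weakly stabilising and inductively withdrawing. The forecaster concluded that C5-C4 should run slightly ahead of C8-C4 and should be a little longer at the transition state. On that reasoning it guessed a separate length for each of the two bonds.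

The forecaster also reasoned that both bonds should be only partly broken at the transition state. It expected the diene to be only partly formed there, and it concluded that the transition state should be central.

The calculation can now be taken up, beginning with the energies. Throughout, energies are given in enthalpy at PBE0-D3(BJ)/def2-SVP//B3LYP-D3(BJ)/def2-SVP in the gas phase, unless something else is named, and a barrier is counted from the reactant at its lowest located minimum. Between the two sides of the step stands a reaction energy in enthalpy between the separate, relaxed molecules of the two sides at PBE0-D3(BJ)/def2-SVP//B3LYP-D3(BJ)/def2-SVP in the gas phase that comes to 39.3 kcal/mol. How high is the way over? The calculation arrives at a barrier in enthalpy above the reactant at its lowest located minimum at PBE0-D3(BJ)/def2-SVP//B3LYP-D3(BJ)/def2-SVP in the gas phase that comes to 59.8 kcal/mol. The blind forecast of 47.0 kcal/mol for the barrier in enthalpy above the reactant at its lowest located minimum at PBE0-D3(BJ)/def2-SVP//B3LYP-D3(BJ)/def2-SVP in the gas phase was 12.8 kcal/mol too low.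

The next question concerns the route itself. The path has a single stage, and the vibrational analysis finds a single imaginary frequency of 498i cm-1. C5-C4 makes up 50% of the stretching of the two breaking bonds in the imaginary mode, and C8-C4 makes up 50% of the stretching of the two breaking bonds in the imaginary mode.

What, then, of the lengths? The optimised structures give a C5-C4 distance of 1.54 Å at the reactant end of the path and a C5-C4 distance of 2.12 Å at the transition state. The forecast of 2.22 Å for C5-C4 was 0.10 Å too long, which counts as a hit. The second breaking bond appears with a C8-C4 distance of 1.53 Å at the reactant end of the path and a C8-C4 distance of 2.11 Å at the transition state. The forecast of 2.14 Å for C8-C4 was 0.03 Å too long, which counts as a hit. Set side by side, C5-C4 at the transition state, 2.12 Å, and C8-C4, 2.11 Å, are about the same, and along the path C8-C4 and C5-C4 change together.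

How far have the bonds come? For this question, by bond order is meant the Wiberg bond order in the IAO basis, by charge the IAO charge, at B3LYP-D3(BJ)/def2-SVP. The two bonds that break appear as C5-C4 with a bond order of 0.41 at the transition state and C8-C4 with a bond order of 0.41. The three carbon-carbon bonds of the diene frame carry the values C5-C3 with a bond order of 1.40, C6-C8 with a bond order of 1.40 and C3-C6 with a bond order of 1.36. The departing carbonyl appears as C4-O9 with a bond order of 2.27. On its carbon the computed charges are C4 with a charge of 0.40 e at the reactant end of the path and C4 with a charge of 0.22 e at the transition state. At the transition state, C8-C4 and C5-C4 are about equally far along, and the step has a synchronicity of 1.00 at the transition state. The two breaking bonds have made 57% of their change in bond order on average at the transition state. On the position along the path, the blind forecast that the transition state would be central holds: the transition state is central. On the same geometries the more reliable ωB97M-V/def2-TZVP puts this step's barrier 5.2 kcal/mol lower than PBE0-D3(BJ)/def2-SVP does. ωB97M-V/def2-TZVP also gives this step a reaction energy of +23.4 kcal/mol in enthalpy.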